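You start with the drawing, and with what sits on the reacting atoms: `C/[CH:8]=[CH:3]/[CH2:2][B-:9](F)(F)[N+:7](C1OCCO1)=[CH2:5]>>C[C@H:8]([CH2:5][N:7](C1OCCO1)[B:9](F)F)[CH:3]=[CH2:2]`. As drawn, from left to right, this step is a transfer of the allyl group from boron to the imine carbon within the adduct of an allylborane with an imine, over a ring of six, giving an aminoborane. What does the reactant carry? B9 bears two fluorines, N7 and the methylene C2, and it holds the formal minus charge. N7 holds the formal plus charge and is double-bonded to the methylene end C5. N7 also carries a saturated five-membered ring with two oxygens, attached through the carbon that lies between those oxygens. From C2 the chain runs on to C3, which is double-bonded to C8, and C8 bears a methyl group. Which bonds change? C8-C5 forms and C2-B9 breaks. C3-C2 rises to a double bond, C8-C3 drops to a single bond, and N7-C5 drops to a single bond. And what is new in the product? It has a stereocentre at C8 and a terminal vinyl group, and the formal charges on N7 and B9 are gone. Both barriers are electronic energies in the gas phase, counted from the reactant at its lowest located minimum, on geometries from B3LYP-D3(BJ)/def2-SVP. The transition state computed for this step is a boat. From M06-2X/def2-TZVP to ωB97M-V/def2-TZVP this step's barrier goes from 13.7 kcal/mol to 14.1 kcal/mol: by +0.4 kcal/mol. Computed alike, 192 steps of its class show a median move of +0.9 kcal/mol; eight of ten are found in the span from +0.5 kcal/mol to +1.2 kcal/mol: this step lies under the lower end of that span. For a next step of this class computed alike, add the class's median to its barrier at M06-2X/def2-TZVP and allow 0.4 kcal/mol either way for the barrier at ωB97M-V/def2-TZVP: among the steps counted the allowance covered eight of ten or more. Left as they are, this step's two barriers are 0.4 kcal/mol apart; with the median added the sum reads 14.6 kcal/mol and misses by 0.5 kcal/mol: outside the allowance; here the barrier at M06-2X/def2-TZVP taken as it is lies nearer than the sum. This step is one of the 192 steps counted.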